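Student: Looking only at the drawing, what are the molecules in this step, and what changes between its two sides?

Tutor: Begin with the groups at the reacting atoms in `C/[N:3]=[N+:8](\C)[N-:1]C(=O)C(F)(F)F.C/[CH:2]=[CH:9]/[N+](=O)[O-]>>C[N:3]1[N:8](C)[N:1](C(=O)C(F)(F)F)[C@@H:2](C)[C@@H:9]1[N+](=O)[O-]`. The step drawn here, read from left to right, is a 1,3-dipolar cycloaddition of an azimine to an alkene. In the azimine `C/[N:3]=[N+:8](\C)[N-:1]C(=O)C(F)(F)F`, three nitrogens stand in a chain. N3, at one end, carries a methyl group and is double-bonded to N8, the middle atom. N8 carries a second methyl group and a formal positive charge. N1, at the other end, carries the formal negative charge and a trifluoroacetyl group, attached through its carbonyl carbon. The alkene `C/[CH:2]=[CH:9]/[N+](=O)[O-]` has two reacting carbons joined by a double bond: C2 carries a methyl group and one hydrogen, and C9 carries a nitro group and one hydrogen.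

The product side is a single molecule, `C[N:3]1[N:8](C)[N:1](C(=O)C(F)(F)F)[C@@H:2](C)[C@@H:9]1[N+](=O)[O-]`. It contains a ring of five atoms, three nitrogens in a row and two carbons. N3-C9 forms, joining the nitrogen at one end of the chain to the carbon that bears the nitro group. N1-C2 forms, joining the nitrogen with the trifluoroacetyl group to the carbon that bears the methyl group. No bond breaks. N3-N8 drops to a single bond, and C9-C2 drops to a single bond. The formal charges on N8 and N1 are absent from the product. C2 and C9 are now stereocentres, and the product is drawn with a defined configuration at each.

The comparison is of electronic energies in the gas phase; a reaction energy is the difference between the separate, relaxed molecules of the two sides; one set of geometries, optimised at B3LYP-D3(BJ)/def2-SVP, serves both levels. This step's reaction energy is -42.6 kcal/mol at M06-2X/def2-TZVP and -45.3 kcal/mol at ωB97M-V/def2-TZVP, a shift of -2.7 kcal/mol. Over 232 counted steps of this class, the shift has its median at -2.1 kcal/mol; -2.6 kcal/mol to -1.2 kcal/mol holds eight of ten; among those counted, this step lies under that span. On a further step of the class, the reaction energy at ωB97M-V/def2-TZVP is estimated as the one at M06-2X/def2-TZVP less 2.1 kcal/mol, give or take 0.9 kcal/mol, that span's farthest reach from its median; that margin is on the change of level alone. Worked on this step, -42.6 kcal/mol less 2.1 kcal/mol makes -44.7 kcal/mol, against -45.3 kcal/mol at ωB97M-V/def2-TZVP; 0.6 kcal/mol apart, inside the margin; since the margin is the span's longer side, a step beyond the end nearer the median can still lie inside it.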